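Let us read this step off the drawing before anything else. The reactant is `[H]/N=N\[C:5](C[CH2:8][C:4](C)(C)[CH3:3])=[O:2]`. C5 is a carbonyl carbon: it carries O2, a diazenyl group, and a two-carbon chain whose outer methylene is C8. C8 is bonded to C4, a quaternary carbon with three methyl groups, and one of those methyl carbons is C3, which bears H3. The products are `C[C:4](C)=[CH2:3]` and `[H]/N=N\[C:5]1([OH:2])C[CH2:8]1`.

Which bonds have to change? Four. C8-C5 forms and closes a three-membered ring. O2-H3 forms and gives the hydroxyl group. C4-C8 breaks, which sets the four-carbon alkene apart. C3-H3 breaks. Beside these, C4-C3 rises to a double bond and C5-O2 drops to a single bond. Count the reacting atoms round, C5, O2, H3, C3, C4, C8, and you have a ring of six atoms at the transition state.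

What would you expect from the structures alone? A forecaster who saw no numbers reasoned that nothing in the saturated chain prepares it for this ring. The forecaster thought that the two breaking bonds are ordinary alkyl bonds, and it reasoned that the carbonyl double bond is given up for a small ring and a hydroxyl group. The barrier should therefore be high, in the forecaster's view. On geometry, the forecaster judged the ring closure to be the hardest part, so it expected C8 and C5 to stand apart at the saddle point. The hydrogen was expected to sit roughly between its two partners, and the hydrogen transfer should then be the further advanced of the two forming bonds.

Now the saddle point itself. How long are the four bonds there? The calculation gives lengths of 1.84 Å for C8-C5 and 1.58 Å for O2-H3 and 2.65 Å for C4-C8 and 1.16 Å for C3-H3 at the transition state. On the ring-closing bond: the forecast of 2.10 Å for C8-C5 was 0.26 Å too long. On the bond to oxygen: the forecast of 1.30 Å for O2-H3 was 0.28 Å too short.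

How far has each bond changed? A word on terms: by bond order is meant the Wiberg bond order in the IAO basis, by charge the IAO charge, at B3LYP-D3(BJ)/def2-SVP on the data set's geometries. For the two forming bonds the calculation finds that C8-C5 stands at 56% of its change in bond order at the transition state, and O2-H3 stands at 21% of its change in bond order. On these two bonds: the blind forecast that O2-H3 would be further along than C8-C5 at the transition state does not hold: at the transition state, C8-C5 is further along than O2-H3. For the two breaking bonds, C4-C8 stands at 73% of its change in bond order at the transition state, and C3-H3 stands at 26% of its change in bond order. Set the carbon skeleton against the hydrogen: at the transition state, C4-C8 is further along than O2-H3, and C8-C5 is further along than C3-H3 at the transition state. Where does the saddle point stand between the two sides? The calculation finds that on average the four forming and breaking bonds stand at 44% of their change in bond order at the transition state, and the transition state is central.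

What do the charges show on the atoms around the breaking carbon-carbon bond? The calculation puts -0.31 e on C8 at the transition state and 0.18 e on C4. On the carbonyl group it puts 0.33 e on C5 and -0.51 e on O2.

Only now the energies. The convention: unless something else is named, an energy here is an electronic energy at B3LYP-D3/TZVP in the gas phase, and a barrier is counted from the reactant as the data set optimised it on its own. The energies are the RGD1 data set's own, at B3LYP-D3/TZVP; the set assigned the saddle point to this reaction with a trained classifier and reports no path followed from it at a DFT level; bond orders and charges are ours, at B3LYP-D3(BJ)/def2-SVP on the data set's geometries. How high is the barrier? The calculation gives a barrier in electronic energy at B3LYP-D3/TZVP in the gas phase (above the reactant as the data set optimised it on its own) that comes to 76.2 kcal/mol. On the barrier: the blind forecast of 58.0 kcal/mol for the barrier in electronic energy at B3LYP-D3/TZVP in the gas phase (above the reactant as the data set optimised it on its own) was 18.2 kcal/mol too low. How do the two sides compare? The calculation gives a reaction energy in electronic energy at B3LYP-D3/TZVP in the gas phase (between the molecules of the two sides, each as the data set optimised it on its own) that comes to 41.4 kcal/mol. And the way back, from the alkene and the cyclopropanol, has a 34.8 kcal/mol reverse barrier in electronic energy at B3LYP-D3/TZVP in the gas phase (above the separate products, each as the data set optimised it on its own).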